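I start with what is drawn. The reactant is `O/[CH:8]=[C:3](\[NH2:5])[CH:1](O)O`. C3 carries the amino nitrogen N5 and the carbon C1. C1 holds two hydroxyl groups. C8 holds one hydroxyl group and is joined to C3 by a double bond. The product is `O[CH:8]([C-:3]=[NH2+:5])[CH:1](O)O`. There C1 sits on C8. C3 keeps only C8 and N5, with a formal negative charge on C3 and a formal positive charge on N5.

Which bonds must change? C1-C8 forms. C1-C3 breaks. C3-C8 drops to a single bond. C3-N5 rises to a double bond. C1, C3 and C8 are the three reacting carbons, so the transition state is a ring of three atoms.

What would one expect from the structures alone? The forecaster reasoned that C1 must slide across the bond between C3 and C8 while partly bonded to both carbons. It reasoned that such a shift makes and breaks its two bonds in one continuous motion, so that neither bond change should precede the other. The forecaster expected no intermediate and no plateau on the way. The forecaster judged the conversion of the conjugated alkene into a carbene-like carbon to be strongly uphill, so the transition state should lie late. The forecaster thought that the hydroxyl group on C8 would make C8 a poor acceptor for the incoming carbon. It reasoned that the two hydroxyl groups on C1 would give the migration no assistance. The forecaster concluded that the cost of the shift and the cost of making the carbene should add up in the barrier.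

Now I walk the path. I need conventions before any number. For the energies, barriers are counted from the minimum at the reactant end of the path; unless something else is named they are given in electronic energy, in the gas phase, at B3LYP-D3(BJ)/def2-SVP. For the bonds, the bond orders are of Wiberg's kind, in the IAO basis.

I look at C1 and its two partners near the reactant end. The calculation gives that at 24% of the stretch of the path in which the bonds change the electronic energy at B3LYP-D3(BJ)/def2-SVP in the gas phase is 49.8 kcal/mol above the minimum at the reactant end of the path, with C1-C8 at 2.14 Å (bond order 0.09), C1-C3 at 1.60 Å (0.85).

Where is the top? By the calculation, the transition state lies at 56% of the stretch of the path in which the bonds change. The climb to it comes out as a 69.7 kcal/mol barrier in electronic energy above the minimum at the reactant end of the path at B3LYP-D3(BJ)/def2-SVP in the gas phase. A second functional on the same geometry gives a 68.8 kcal/mol barrier in electronic energy above the minimum at the reactant end of the path at ωB97M-V/def2-TZVP//B3LYP-D3(BJ)/def2-SVP in the gas phase. On the height: the blind forecast of 62.0 kcal/mol for the barrier in electronic energy above the minimum at the reactant end of the path at B3LYP-D3(BJ)/def2-SVP in the gas phase came out 7.7 kcal/mol too low. On the place of the top: the blind forecast that the transition state would be late does not hold: judged by how far the bond changes have come, the transition state is central.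

Next I look at the same two distances beyond the top. The calculation gives that at 74% of the stretch of the path in which the bonds change the electronic energy at B3LYP-D3(BJ)/def2-SVP in the gas phase is 63.3 kcal/mol above the minimum at the reactant end of the path, with C1-C8 at 1.85 Å (bond order 0.66), C1-C3 at 2.17 Å (0.15).

How do the two bond changes stand to each other? By the calculation, C1-C3 is half changed at 49% of the stretch of the path in which the bonds change, and C1-C8 is half changed at 60% of that stretch. On the sequence: the blind forecast that the two bonds would change together along the path has the numbers leaning against it: they put the breaking of C1-C3 ahead of the forming of C1-C8, though not by enough on every measure for a firm call. On the shape of the path: the forecast that the path would run in one stage holds: the path runs in one stage.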